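`CC[N:9]=[N+:7]=[N-:3].FC(F)(F)OC[C:2]#[CH:8]>>CC[n:9]1[n:7][n:3][c:2](COC(F)(F)F)[cH:8]1`

`CC[N:9]=[N+:7]=[N-:3].c1cc(C[C:2]#[CH:8])co1>>CC[n:9]1[n:7][n:3][c:2](Cc2ccoc2)[cH:8]1`

The two reactions shown share their class: either one, taken from left to right as drawn, is a 1,3-dipolar cycloaddition of an azide to an alkyne.

One group is swapped: the trifluoromethoxy member carries a trifluoromethoxy group where the 3-furyl member carries a 3-furyl group. On the left-hand side of each reaction stand two molecules, ethyl azide and a terminal alkyne. In the azide, N9 bears the ethyl group and is joined to N7, and N7 is joined to the end atom N3. In the alkyne, C8 is the terminal carbon, with its hydrogen, and C2 is the inner carbon, bearing a methylene carbon. On the right-hand side stands one molecule, built around a ring of five atoms: N9, N7, N3, C2 and C8. That right-hand side has two bonds that the left-hand side lacks, N9-C8 and N3-C2. Gone are the triple bond between C8 and C2 and the open chain of three nitrogens with its formal charges. The swapped group hangs on the methylene carbon attached to C2. It therefore stands further off, two bonds from C2, on both sides of each reaction: from an alkyne carbon on the left, from a ring carbon on the right.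

Right-hand side less left-hand side, taken between the separate, relaxed molecules of the two sides: that is either member's reaction energy; reaction energies are ranked with their signs, the more negative being the lower, and not ranked at 1.0 kcal/mol or less apart; what is compared throughout is the electronic reaction energy in the gas phase; the same structures, those optimised at B3LYP-D3(BJ)/def2-SVP, are used at both levels.

The trifluoromethoxy member has a reaction energy of -78.8 kcal/mol at B3LYP-D3(BJ)/def2-SVP, the 3-furyl member one of -76.6 kcal/mol, so that the trifluoromethoxy member lies 2.2 kcal/mol lower.

At B3LYP-D3(BJ)/def2-TZVP the trifluoromethoxy member shows a reaction energy of -70.6 kcal/mol, the 3-furyl member one of -68.7 kcal/mol: the trifluoromethoxy member is lower in reaction energy by 1.9 kcal/mol.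

On paper, the 3-furyl member's reaction forwards and the trifluoromethoxy member's backwards add up to an exchange, whose energy is the 3-furyl member's reaction energy less the trifluoromethoxy member's.

As the level changes, the trifluoromethoxy member's reaction energy shifts by +8.2 kcal/mol, the 3-furyl member's by +7.9 kcal/mol; that takes the difference from +2.2 kcal/mol to +1.9 kcal/mol: a change of 0.3 kcal/mol.

For this class the count runs over 420 pairs, which draw on 327 reactions: the median sizes are 8.3 kcal/mol for the shift of a reaction energy and 0.5 kcal/mol for the change of a difference; in eight pairs out of ten the change stays at 0.9 kcal/mol or less; ranking is possible at B3LYP-D3(BJ)/def2-SVP for 264 pairs: at B3LYP-D3(BJ)/def2-TZVP the ranking comes out the same in 236, opposite in none, too close to call in 28; this pair is part of that count.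

For a pair of the class that was not counted, carry the difference at B3LYP-D3(BJ)/def2-SVP over unchanged; eight times out of ten the difference at B3LYP-D3(BJ)/def2-TZVP lies within 0.9 kcal/mol of that; the ranking is kept in 236 of 264 ranked pairs; one reaction energy alone shifts by 8.3 kcal/mol in the median, at least double the 0.5 kcal/mol of a difference; whether either level is right in itself, these counts do not say.

Carried over unchanged, this pair's difference would be off by 0.3 kcal/mol, within the 0.9 kcal/mol allowed; the trifluoromethoxy member stays the lower member, at B3LYP-D3(BJ)/def2-SVP and at B3LYP-D3(BJ)/def2-TZVP.

How often such an estimate holds was counted on some computed cases of the class; for further cases it may hold less often.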